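In `N/[CH:7]=[CH:5]/[N:8](O)[CH:9]=O>>N[CH:7]([CH:9]=O)/[CH:5]=[N:8]/O` an amino group sits on C7, one end of a carbon-carbon double bond, and the other end, C5, carries N8. N8 bears a hydroxy group and a formyl group, whose carbon is C9. C5, C7 and C9 each carry one hydrogen. The reactant is an open-chain hydroxamic acid, with C5 and C7 as the vinyl link between its nitrogen and the amino group.

The steps classed with this one are steps that start from one molecule, taken from two public data sets and computed anew; they share one pattern of bonds with it: a carbon-carbon bond forms, a carbon-nitrogen bond breaks, a carbon-nitrogen single bond becomes a double bond and a carbon-carbon double bond becomes a single bond. Of a structure only the changing bonds, and which of them have an atom in common, decide on membership; 10 non-hydrogen atoms is the largest member's size.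

Which atoms does this step join, and which does it part? C7 and C9 stand at the two ends of the chain C7, C5, N8, C9, and C9, the carbonyl carbon, is bonded to N8 in the reactant. C9-C7 forms and N8-C9 breaks.

What becomes of the two bonds between them? N8-C5 rises to a double bond, and C5-C7 drops to a single bond.

What do the reacting atoms make at the saddle point? C5, C7, C9 and N8 form a ring of four atoms there.

What is new in the product? C7 now bears the formyl group as well as the amino group, C5 is the carbon of an oxime, and N8 bears the hydroxy group alone.

One level throughout, B3LYP-D3(BJ)/def2-SVP, geometries and harmonic frequencies included; 298.15 K, an ideal gas at 1 atm; in this class one molecule passes through the saddle point; each barrier is taken from the minimum at the reactant end of the path. To reach a free energy of activation the electronic barrier is corrected for zero-point energy, for thermal enthalpy and, through minus the temperature times its change, for entropy. This step's barrier goes from 53.5 kcal/mol in electronic energy to 52.5 kcal/mol in free energy: by -1.0 kcal/mol. The class is counted over 194 steps: their median correction is -1.7 kcal/mol, and four in five of them fall between -3.4 kcal/mol and -0.6 kcal/mol; the step told here lies inside that range. An estimate for a further step of the class: its electronic barrier with 1.7 kcal/mol taken off, give or take 1.7 kcal/mol; at least four counted steps in five bear that out. Tried on this step: 53.5 kcal/mol with 1.7 kcal/mol taken off comes to 51.8 kcal/mol; the calculation gives 52.5 kcal/mol: 0.7 kcal/mol off, inside the margin.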